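In `C=C[C:7]#[N+:9][O-:5].CN(C)C(=O)[C:1]#[N:4]>>C=C[c:7]1[n:9][o:5][c:1](C(=O)N(C)C)[n:4]1`, the bonds that have to be made are C7-N4 and O5-C1. The step drawn here, read from left to right, is a 1,3-dipolar cycloaddition of a nitrile oxide to a nitrile. The nitrile oxide `C=C[C:7]#[N+:9][O-:5]` carries a vinyl group on C7, and a triple bond joins C7 to N9. N9 bears the formal positive charge and is bonded to O5, which bears the formal negative charge. The nitrile `CN(C)C(=O)[C:1]#[N:4]` has its triple bond between C1 and N4, and C1 is attached to the carbonyl carbon of a dimethylamide group, with two methyl groups on the amide nitrogen. In the drawn product, C7-N9 drops to a double bond, and N4-C1 drops to a double bond as well. The product `C=C[c:7]1[n:9][o:5][c:1](C(=O)N(C)C)[n:4]1` is a neutral molecule with a new five-membered ring: O5 now bridges N9 and C1, and N4 bridges C1 and C7. The vinyl group stands on C7 of this ring, and the dimethylamide carbonyl group stands on C1. Counted from the separated molecules: electronic energies, gas phase, geometries from B3LYP-D3(BJ)/def2-SVP throughout. This step's barrier reads 12.4 kcal/mol at B3LYP/def2-SVP and 6.9 kcal/mol at B3LYP-D3(BJ)/def2-SVP, a move by -5.5 kcal/mol. The class's own record, 66 steps computed alike: a median move of -4.9 kcal/mol, eight of ten from -5.7 kcal/mol to -4.2 kcal/mol: this step lies inside that span. What carries over to a next step computed alike is the barrier at B3LYP/def2-SVP plus the class's median, with an allowance of 0.8 kcal/mol, as an estimate of the barrier at B3LYP-D3(BJ)/def2-SVP: in the class itself that held for eight of ten or more of the steps. This step's own two misses: 5.5 kcal/mol with nothing added, 0.6 kcal/mol with the median added (7.5 kcal/mol against 6.9 kcal/mol); the second is within the allowance. This step belongs to the 66 steps counted.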